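Start with the groups that stand at the reacting atoms. In the azide `Fc1cccc([N:7]=[N+:1]=[N-:3])c1`, N7 carries a phenyl ring with fluorine meta to the nitrogen, N1 is the central nitrogen with a formal positive charge, and N3 is the terminal nitrogen with a formal negative charge and no substituent. In the alkene `N#CC[CH:8]=[CH2:4]`, C4 is a methylene end with two hydrogens, while C8 carries one hydrogen and a cyanomethyl group. Neither the fluorine nor the cyano group sits on a reacting atom: the cyano carbon lies one methylene away from C8, and the ring carbon bearing fluorine lies two ring bonds from the carbon that bears N7.

The reaction as drawn is `Fc1cccc([N:7]=[N+:1]=[N-:3])c1.N#CC[CH:8]=[CH2:4]>>N#CC[C@H:8]1[N:3]=[N:1][N:7](c2cccc(F)c2)[CH2:4]1`. The step drawn here, read from left to right, is a 1,3-dipolar cycloaddition of an azide to an alkene.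

The product `N#CC[C@H:8]1[N:3]=[N:1][N:7](c2cccc(F)c2)[CH2:4]1` contains a ring of five atoms, N7, N1, N3, C8 and C4 in that order around it. Two bonds form, N7-C4 and N3-C8: the nitrogen bearing the aryl ring joins the methylene end, and the terminal nitrogen joins the carbon with the cyanomethyl group. N7-N1 drops to a single bond, and C4-C8 drops to a single bond. N3-N1 is drawn double on both sides. The formal charges of the azide are gone from the drawn product, and C8 is a stereocentre there, with the configuration as drawn.

One convention holds for the energies from here on: the setting, unless another is named: electronic energy, B3LYP-D3(BJ)/def2-SVP, the gas phase, with a barrier measured from the complex of the two partners. Bond orders are Wiberg bond orders in the IAO basis.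

Where does the transition state lie on the path? The transition state is reached at 45% of the stretch of the path in which the bonds change. At that place the atoms to look at are N7 with C4 and N3 with C8, and there the point at 45% of the stretch of the path in which the bonds change has an electronic energy at B3LYP-D3(BJ)/def2-SVP in the gas phase of 19.3 kcal/mol above the complex of the two partners, with 2.13 Å for N7-C4 (bond order 0.34), 2.13 Å for N3-C8 (0.37).

How far have the bond changes come at this saddle point? Judged by how far the bond changes have come at the transition state, 36% on average (under 40% early, over 60% late), the transition state is early; the per cent of the stretch says where it lies on the way, which is another measure.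

How high is the barrier? The calculation yields a barrier that comes to 19.3 kcal/mol in electronic energy above the complex of the two partners at B3LYP-D3(BJ)/def2-SVP in the gas phase. Beside it stands a barrier that comes to 23.2 kcal/mol in electronic energy above the complex of the two partners at ωB97M-V/def2-TZVP//B3LYP-D3(BJ)/def2-SVP in the gas phase. The path runs in one stage.

Then, with N7-C4 and N3-C8 in view again, the point at 97% of the stretch of the path in which the bonds change has an electronic energy at B3LYP-D3(BJ)/def2-SVP in the gas phase of 11.5 kcal/mol below the complex of the two partners, with 1.60 Å for N7-C4 (bond order 0.90), 1.58 Å for N3-C8 (0.92). The point at 97% of that stretch is not the path's end: its energy stands 10.4 kcal/mol above the minimum at the product end of the path. The step as a whole carries a -21.9 kcal/mol reaction energy in electronic energy between the minima at the two ends of the path at B3LYP-D3(BJ)/def2-SVP in the gas phase.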